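What is the barrier of the step `C/[N:5]=[N+:3](\C)[N-:2]C(=O)C(F)(F)F.FC(F)(F)[C:7]#[C:1]C(F)(F)F>>C[N:5]1[N:3](C)[N:2](C(=O)C(F)(F)F)[C:1](C(F)(F)F)=[C:7]1C(F)(F)F`, and what does its transition state look like?

At first sight the forecaster reasoned that the step would pair a nucleophilic dipole with an electrophilic alkyne. As drawn, from left to right, this step is a 1,3-dipolar cycloaddition of an azimine to an alkyne. Partner A is `C/[N:5]=[N+:3](\C)[N-:2]C(=O)C(F)(F)F`, which bears N2, N3 and N5, and partner B is `FC(F)(F)[C:7]#[C:1]C(F)(F)F`, which bears C1 and C7.

The structures as drawn fix the atoms involved. In partner A the chain runs N5, N3, N2. N5 bears a methyl group and is doubly bonded to N3. N3 bears a second methyl group and carries the formal positive charge. N2 bears the trifluoroacetyl group and carries the formal negative charge. In partner B, C1 and C7 are joined by a triple bond, and each bears a trifluoromethyl group. Two bonds must form, N5-C7 and N2-C1. They close a five-membered ring that holds N5, N3, N2, C1 and C7. In the product every nitrogen-nitrogen link is drawn as a single bond, and C7-C1 is drawn as a double bond.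

The forecaster reasoned that partner A would be a reactive dipole with a small frontier gap, and it expected partner B to be a strong acceptor. It expected these two features to ease the electronic part of the barrier. The forecaster reasoned that an entropic penalty for bringing two molecules together would push the free energy back up. The forecaster thought that the trifluoroacetyl group would damp the nucleophilicity of N2. It expected the methyl group to leave N5 comparatively electron-rich. N5-C7 should therefore be the shorter forming bond at the transition state, and N2-C1 should be the longer one. The forecaster concluded that the transition state would be central.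

The answer starts from the geometry. The finished ring sets the scale for the forming bonds, with an N5-C7 distance of 1.42 Å at the product end of the path and an N2-C1 distance of 1.43 Å. The optimised saddle point has an N5-C7 distance of 2.20 Å at the transition state. The forecast of 2.15 Å for N5-C7 came out 0.05 Å too short, which counts as a hit. The other forming bond comes to an N2-C1 distance of 2.11 Å. On that bond, the forecast of 2.35 Å for N2-C1 came out 0.24 Å too long. The forecast that N5-C7 would be the shorter forming bond does not hold.

How far have the bonds come at this point? By bond order is meant the Wiberg bond order in the IAO basis, by charge the IAO charge, at B3LYP-D3(BJ)/def2-SVP. The saddle point carries N5-C7 with a bond order of 0.31 at the transition state and N2-C1 with a bond order of 0.32. The other three bonds in play show N5-N3 with a bond order of 1.38, C7-C1 with a bond order of 2.41 and N3-N2 with a bond order of 1.25. In terms of progress, N5-C7 stands at 28% of its change in bond order, and N2-C1 stands at 31% of its change in bond order. On average the two forming bonds stand at 30% of their change in bond order. As to where the saddle point stands on the path, the blind forecast that the transition state would be central does not hold: this is an early transition state.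

The frontier orbitals come next, and the calculation places the HOMO of partner A at -7.0 eV at B3LYP-D3(BJ)/def2-SVP and the LUMO of partner B at -1.3 eV at B3LYP-D3(BJ)/def2-SVP. For the opposite pairing it has the HOMO of partner B at -9.6 eV at B3LYP-D3(BJ)/def2-SVP and the LUMO of partner A at -2.3 eV at B3LYP-D3(BJ)/def2-SVP. The gap from the HOMO of partner A to the LUMO of partner B at B3LYP-D3(BJ)/def2-SVP, 5.7 eV, is smaller than the gap from the HOMO of partner B to the LUMO of partner A at B3LYP-D3(BJ)/def2-SVP, 7.3 eV.

The energies remain. Energies are given in free energy (low modes after Grimme, 1 atm) at ωB97M-V/def2-TZVP//B3LYP-D3(BJ)/def2-SVP in the gas phase, unless something else is named, and a barrier is counted from the separated molecules. Across the whole step the calculation has a -46.8 kcal/mol reaction energy in free energy (low modes after Grimme, 1 atm) between the separate, relaxed molecules of the two sides at ωB97M-V/def2-TZVP//B3LYP-D3(BJ)/def2-SVP in the gas phase. The price of reaching the saddle point begins with the shapes of the partners: the electronic distortion energy of partner A at B3LYP-D3(BJ)/def2-SVP in the gas phase, 9.7 kcal/mol, is smaller than that of partner B, 12.7 kcal/mol. Against that cost stands an electronic interaction energy of -22.9 kcal/mol between the two distorted partners at the transition state at B3LYP-D3(BJ)/def2-SVP in the gas phase.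

How high is the barrier itself? On the geometries optimised at B3LYP-D3(BJ)/def2-SVP, the saddle point's and those of the minima on both sides, the barrier in free energy (low modes after Grimme, 1 atm) above the separated molecules in the gas phase comes to 15.0 kcal/mol at B3LYP-D3(BJ)/def2-SVP, 18.7 kcal/mol at M06-2X/6-311+G(d,p), 14.3 kcal/mol at PBE0-D3(BJ)/def2-SVP, 17.5 kcal/mol at ωB97X-D/def2-SVP and 21.1 kcal/mol at ωB97M-V/def2-TZVP. The blind forecast of 27.0 kcal/mol for the barrier in free energy (low modes after Grimme, 1 atm) above the separated molecules at ωB97M-V/def2-TZVP//B3LYP-D3(BJ)/def2-SVP in the gas phase came out 5.9 kcal/mol too high.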